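`CC(=O)/[CH:6]=[N+:7](/C)[O-:8].CO[CH:3]=[CH2:4]`

Which bonds have to be made, and which broken? Look at C6-C4 and O8-C3 in the drawing: `CC(=O)/[CH:6]=[N+:7](/C)[O-:8].CO[CH:3]=[CH2:4]>>CO[C@@H:3]1[O:8][N:7](C)[C@H:6](C(C)=O)[CH2:4]1`. As drawn, from left to right, this step is a 1,3-dipolar cycloaddition of a nitrone to an alkene. You have two molecules to read. On the left stands the nitrone: C6 carries one hydrogen and an acetyl group and is double-bonded to N7, N7 carries a methyl group and the formal positive charge, and O8 carries the formal negative charge. Beside it stands methyl vinyl ether: C3 carries the methoxy group and one hydrogen, and C4 is a methylene end. What forms? C6-C4 forms and O8-C3 forms, two new bonds. What breaks? No bond breaks outright: C6-N7 drops to a single bond, and C4-C3 drops to a single bond. At the saddle point the reacting atoms form a ring of five atoms; the arrangement is exo, with methoxy as the reference group, and the carbonyl group on C6 is s-trans. The product is a neutral five-membered ring, in which C3 now bears the methoxy group and O8, and C6 bears the acetyl group and C4. One level throughout, B3LYP-D3(BJ)/def2-SVP, gas phase, geometries and harmonic frequencies included; in this class two molecules meet at the saddle point; each barrier is taken from the separated molecules. No vibration is ever at rest; what all of them keep at absolute zero is the zero-point energy, and its change enters the barrier. This step's barrier goes from 6.8 kcal/mol in electronic energy to 7.8 kcal/mol with zero-point energy: by +1.0 kcal/mol. The class is counted over 319 steps: their median correction is +1.6 kcal/mol, and four in five of them fall between +1.2 kcal/mol and +1.9 kcal/mol; the step told here lies under that range. On a further step of the class add 1.6 kcal/mol to the electronic barrier and keep a margin of 0.4 kcal/mol: that held in at least four of five counted steps. Here: 8.4 kcal/mol by the sum, 7.8 kcal/mol by the calculation: 0.6 kcal/mol apart, outside the margin.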